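Question: from the same two reactants, `N[C:3](O)=[O:5]` and `[H]/[N:1]=[C:2](\C)N`, a four-membered ring or an open-chain product can be drawn; which bonds change in each channel, what does each transition state look like, and how high is each barrier?

Read the structures as drawn. In the carbamic acid, C3 carries an amino group, a hydroxyl group and the doubly bonded oxygen O5. In the amidine, C2 carries a methyl group, an amino group and the imine nitrogen, which bears one hydrogen. Both nitrogen atoms on C2 have a lone pair that can be drawn toward C3, and this is the fork.

In channel 1, `N[C:3](O)=[O:5].[H]/[N:1]=[C:2](\C)N>>C[C@:2]1(N)[O:5][C@:3](N)(O)[NH:1]1`, the imine nitrogen is N1. N1-C3 forms and C2-O5 forms. C3-O5 drops to a single bond, and C2-N1 drops to a single bond. The product `C[C@@:2]1(N)[NH:1][C@@:3](N)(O)[O:5]1` is a ring of four atoms made of N1, C3, O5 and C2.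

In channel 2, `N[C:3](O)=[O:5].[H]/N=[C:2](\C)[NH2:9]>>[H]/N=[C:2](\C)[O:5][C:3](N)(O)[NH2:9]`, the amino nitrogen of the amidine is N9. N9-C3 forms, C2-O5 forms and C2-N9 breaks, while C3-O5 drops to a single bond. The amino group is bonded to C2 in the reactant and to C3 in the product `[H]/N=[C:2](\C)[O:5][C:3](N)([NH2:9])O`, an open chain in which O5 links C2 and C3. In both channels the reacting atoms form a ring of four atoms at the transition state.

What is open: how long are the changing bonds at each saddle point, which has changed further, where does charge sit, and how high is each barrier?

On conventions, charges are IAO charges and bond orders are Wiberg bond orders in the IAO basis, at B3LYP-D3(BJ)/def2-SVP on the data set's geometries. The optimised saddle point of the ring closure has 1.55 Å for N1-C3 and 2.09 Å for C2-O5 at the transition state of channel 1. On these two bonds, at the transition state of channel 1, N1-C3 is further along than C2-O5. The saddle point of the amino transfer has 1.57 Å for N9-C3 and 1.66 Å for C2-O5 and 1.70 Å for C2-N9 at the transition state of channel 2, and at the transition state of channel 2, C2-N9 is less advanced than N9-C3. On the position, the transition state is central in both channels.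

Now the energies: unless something else is named, an energy here is an electronic energy at B3LYP-D3/TZVP in the gas phase, and a barrier is counted from the separate reactants, each as the data set optimised it on its own. The energies are the RGD1 data set's own, at B3LYP-D3/TZVP; the set assigned each saddle point to its reaction with a trained classifier and reports no path followed from any of them at a DFT level; bond orders and charges are ours, at B3LYP-D3(BJ)/def2-SVP on the data set's geometries. For the barriers, going from channel 1 to channel 2 raises the barrier in electronic energy at B3LYP-D3/TZVP in the gas phase (above the separate reactants, each as the data set optimised it on its own) by 13.5 kcal/mol, from 39.0 kcal/mol to 52.5 kcal/mol. As the verdict, channel 1 has the lower barrier of the two channels told here. For the two product sides, the reaction energy in electronic energy at B3LYP-D3/TZVP in the gas phase (between the molecules of the two sides, each as the data set optimised it on its own) on channel 2, 8.8 kcal/mol, is lower than that on channel 1, 25.6 kcal/mol.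

What sets the two saddle points apart? On the shared bond, C2-O5 at the transition state of channel 2, 1.66 Å, is shorter than that bond at the transition state of channel 1, 2.09 Å. On the carbonyl carbon, the charge on C3 at the transition state of channel 1, 0.58 e, and that at the transition state of channel 2, 0.59 e, are about the same. On the oxygen, the charge on O5 at the transition state of channel 1, -0.68 e, is more negative than that at the transition state of channel 2, -0.53 e. On the amidine carbon, the charge on C2 at the transition state of channel 2, 0.38 e, is more negative than that at the transition state of channel 1, 0.41 e. Which C2-O5 distance goes with which barrier?

In this pair the lower barrier in electronic energy at B3LYP-D3/TZVP in the gas phase goes with the longer C2-O5 distance at the transition state.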